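`N#Cc1ccc([C:2](=[O:3])[N-:1][N+:7]#[C:9]c2ccccc2)cc1`

One bond has to be made, C9-O3, and none has to be broken outright, while three others, N1-C2, C9-N7 and C2-O3, stay between the same atoms and change their order, in the step `N#Cc1ccc([C:2](=[O:3])[N-:1][N+:7]#[C:9]c2ccccc2)cc1>>N#Cc1ccc(-[c:2]2[o:3][c:9](-c3ccccc3)[n:7][n:1]2)cc1`. As drawn, from left to right, this step is a ring closure of an N-acyl nitrile imine to a 1,3,4-oxadiazole.

The reacting atoms of the reactant form an open chain that runs O3, C2, N1, N7, C9. C2 carries O3 through a double bond and is joined to N1 through a single bond. N1 carries a formal negative charge and N7 a formal positive charge, and these two nitrogen atoms are bonded to each other. The two formal charges cancel, and the reactant is neutral overall. N7 and C9 share a triple bond as drawn. O3 and C9 stand at the two ends of the chain, and no bond joins them in the reactant.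

Closing C9-O3 joins those two ends, so a ring closes. The product holds a five-membered ring of one oxygen, two nitrogen and two carbon atoms, and it carries no formal charge on any atom. Its ring runs O3, C2, N1, N7, C9 and back to O3, which places O3 between the two carbon atoms and leaves the two nitrogen atoms bonded to each other on the opposite stretch of the ring. In this step N1-C2 gains double-bond character and C2-O3 drops to a single bond. C9-N7 is a triple bond in the reactant as drawn and a bond of the ring in the product. The nitrogen-nitrogen bond stays in place throughout.

Two groups sit on the reacting atoms. C2 bears a phenyl ring with a cyano group in the para position, and C9 bears an unsubstituted phenyl ring. Each group stays on its own carbon atom, so in the product the two aryl groups stand on the two ring carbons, C2 and C9. The cyano group is drawn alike on both sides of the step. No hydrogen atom sits on any of the reacting atoms, and the reactant and the product hold the same atoms: nothing enters and nothing leaves.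

At B3LYP-D3(BJ)/def2-SVP in the gas phase: electronic energies, counted from the minimum at the reactant end of the path; a bond's progress is the share made of its change in Wiberg bond order between the path's two ends. The barrier comes to 6.8 kcal/mol, the reaction energy to -31.1 kcal/mol. At the saddle point C9-O3 measures 2.30 Å (bond order 0.22). At the saddle point the forming bond has come 17% of its way; its class, 44 steps computed alike, has a median of 16%, with eight of ten from 16% to 17%: this step lies at the upper edge of that span, within a point of its end. Halved at the median of their reaction energies, -31.9 kcal/mol, these steps show a median of 16% at the saddle points of the more downhill half and of 17% in the other half: within a point of each other: in this class the two halves do not part; this step is of the less downhill half. Beside two other classes computed alike, from the most downhill on, each with its median reaction energy and the median of how far the bonds have come at its saddle points: this step's own class, 44 steps: -31.9 kcal/mol, 16%; 2,118 steps of the kind a Claisen-type [3,3]-sigmatropic rearrangement of an allyl vinyl or allyl aryl ether, sulfide or amine: -16.3 kcal/mol, 44%; 108 steps of the kind a retro-Diels-Alder loss of an alkene from a bicyclooctadiene to an arene: -5.2 kcal/mol, 51%. Within one point of the median of this step's class: there lie eight of ten or more of its steps, and so much a next step of the class has to allow for. With the geometries unchanged, a better level, ωB97M-V/def2-TZVP, gives this step a reaction energy of -39.3 kcal/mol. At ωB97M-V/def2-TZVP the median reaction energy for this step's class would be about -41 kcal/mol in place of -31.9 kcal/mol.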